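Which bonds have to be made and broken in the step `CO[CH2:5][C:7]1([N+:6](=[O:9])[O-:4])CCCC1>>CO[CH:5]=[C:7]1CCCC1.[N:6](=[O:9])[OH:4]`, and what stands on each side of it?

As drawn, from left to right, this step is a five-centre loss of nitrous acid from a nitroalkane.

One bond has to be made, H5-O4, and two have to be broken, H5-C5 and C7-N6. H5 passes from C5 to O4, and N6 leaves C7 with both of its oxygens, O4 and O9. C5-C7 rises to a double bond.

The reactant is a cyclopentane with two substituents on one ring carbon. That carbon is C7, which bears the nitro group through N6 and the methoxymethyl group through C5. C5 carries the methoxy oxygen, H5 and one further hydrogen. In the nitro group, N6 has a formal positive charge, O4 has a formal negative charge, and O9 is doubly bonded to N6.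

The two products are separate, neutral molecules. One is an enol ether with an exocyclic double bond: C7 is a ring atom joined to C5 by that double bond, and C5 holds the methoxy oxygen and one hydrogen. The other is nitrous acid, in which the former H5 sits on O4, O4 is singly bonded to N6, and N6 is doubly bonded to O9.

One set of geometries, optimised at B3LYP-D3(BJ)/def2-SVP, serves both levels; a reaction energy is the difference between the separate, relaxed molecules of the two sides; all energies are electronic energies in the gas phase.

This step's reaction energy is 20.7 kcal/mol at M06-2X/def2-TZVP and 20.4 kcal/mol at ωB97M-V/def2-TZVP, a shift of -0.3 kcal/mol.

Among the 94 steps counted for this class, the median shift is -0.6 kcal/mol, with eight of ten between -0.9 kcal/mol and -0.1 kcal/mol; this step is among those counted and lies inside that span.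

On a further step of the class, the class's rule gives that step's reaction energy at ωB97M-V/def2-TZVP as the one at M06-2X/def2-TZVP less 0.6 kcal/mol, with a margin of 0.5 kcal/mol, as far as that span reaches from the median; the margin tells how well the one level can stand in for the other in this class, not how accurate either is; 0.5 kcal/mol of margin on a median of 0.6 kcal/mol is more than half: what carries to a further step is the direction of the shift more than its size.

Worked on this step, 20.7 kcal/mol less 0.6 kcal/mol makes 20.1 kcal/mol; the value computed at ωB97M-V/def2-TZVP is 20.4 kcal/mol, a gap of 0.3 kcal/mol, inside the margin; taken over unchanged, the value at M06-2X/def2-TZVP would lie just as far, 0.3 kcal/mol, from the one at ωB97M-V/def2-TZVP.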